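On seeing the two structures, the forecaster thought of which end of one molecule would meet which end of the other. The step as drawn is `C[CH:9]=[N+:5]=[N-:7].CC(C)(C)O[C:2](C)=[CH2:3]>>CC(C)(C)O[C@:2]1(C)[C@H:9](C)[N:5]=[N:7][CH2:3]1`. As drawn, from left to right, this step is a 1,3-dipolar cycloaddition of a diazo compound to an alkene. Partner A is `C[CH:9]=[N+:5]=[N-:7]`, which bears N5, N7 and C9, and partner B is `[CH2:3]=[C:2](C)OC(C)(C)C`, which bears C2 and C3.

In partner A, C9 carries a methyl group and one hydrogen and is doubly bonded to N5, which bears a formal positive charge. N5 is doubly bonded to the terminal N7, which bears a formal negative charge. In partner B, C3 is the methylene end of the double bond, and C2 carries a methyl group and the oxygen of the tert-butoxy group. Two bonds form, C9-C2 and N7-C3. The product ring has five atoms, in the sequence C2, C9, N5, N7, C3. C2-C3 drops to a single bond, C9-N5 drops to a single bond as well, and N5-N7 is drawn double on both sides of the arrow. The formal charges are gone in the product, C2 keeps its methyl and tert-butoxy groups, and C9 keeps its methyl group.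

The forecaster reasoned that C9 would be the nucleophilic end of the dipole and N7 the electrophilic end. It reasoned that the tert-butoxy oxygen would feed the double bond, which would leave C3 electron-rich and would give C2 the larger coefficient in the empty orbital. C9 should then reach toward C2 and N7 toward C3. The forecaster expected the filled orbital of the dipole to meet the empty orbital of the alkene. The forecaster concluded that C9-C2 would be the leading bond, and it expected N7-C3 to stay clearly longer at the transition state. To the forecaster, the substituents on C9 and C2 meant that the two most substituted atoms would be the ones approaching each other. It argued that this approach should push the barrier up, and it thought that an electron-rich alkene facing an electron-rich dipole should do the same. It inferred that the gain of two strong new bonds would keep the step downhill, and it expected the transition state to be early, on the reactant side.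

How far apart do the reacting atoms stand in the optimised structures? Between the two carbons, the calculation has a C9-C2 distance of 1.55 Å at the product end of the path and a C9-C2 distance of 2.22 Å at the transition state. The forecast of 2.25 Å for C9-C2 was 0.03 Å too long, which counts as a hit. The bond from the terminal nitrogen to the methylene end comes out with an N7-C3 distance of 1.48 Å at the product end of the path and an N7-C3 distance of 2.24 Å at the transition state. The forecast of 2.60 Å for N7-C3 was 0.36 Å too long.

How much of the change in bonding has taken place at the saddle point? By bond order is meant the Wiberg bond order in the IAO basis, by charge the IAO charge, at B3LYP-D3(BJ)/def2-SVP. The bond order of C9-C2 at the transition state, 0.36, and that of N7-C3, 0.34, are about the same, and the same structure carries a synchronicity of 0.94 at the transition state. Within the old frameworks the saddle point shows a C9-N5 bond order of 1.25 at the transition state, a C2-C3 bond order of 1.51 and an N5-N7 bond order of 2.26. C9-C2 has covered 38% of the way to its product bond order, and N7-C3 has covered 34% of the way to its product bond order. On average the two forming bonds stand at 36% of their change in bond order. The blind forecast that the transition state would be early holds: the saddle point is early. The path has a single stage.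

What does this passage cost? Energies are given in electronic energy at ωB97X-D/def2-TZVP//B3LYP-D3(BJ)/def2-SVP in the gas phase and a barrier is counted from the separated molecules, unless something else is named. Each partner must leave its relaxed shape to reach the saddle point, and the electronic distortion energy of partner B at B3LYP-D3(BJ)/def2-SVP in the gas phase, 12.9 kcal/mol, is smaller than that of partner A, 21.0 kcal/mol. Against that cost stands an electronic interaction energy of -17.4 kcal/mol between the two distorted partners at the transition state at B3LYP-D3(BJ)/def2-SVP in the gas phase. Over the whole step, the calculation arrives at a reaction energy that comes to -30.7 kcal/mol between the separate, relaxed molecules of the two sides, in electronic energy at ωB97X-D/def2-TZVP//B3LYP-D3(BJ)/def2-SVP in the gas phase.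

The surrounding medium enters through continuum models. The barrier, counted from the separated molecules, rises by 1.3 kcal/mol on the way from the gas phase into the SMD (solvation model based on density) continuum model of acetonitrile, at B3LYP-D3(BJ)/def2-SVP, in electronic energy. The barrier, counted from the separated molecules, moves by 0.8 kcal/mol on the way from the gas phase into the SMD (solvation model based on density) continuum model of toluene, at B3LYP-D3(BJ)/def2-SVP, in electronic energy: the two values count as about the same.

How high does the saddle point stand across the functionals? One set of structures, the saddle point and the minima on both sides as optimised at B3LYP-D3(BJ)/def2-SVP, gives a barrier in electronic energy above the separated molecules in the gas phase of 16.6 kcal/mol at B3LYP-D3(BJ)/def2-SVP, 23.8 kcal/mol at B3LYP/6-31G(d), 20.5 kcal/mol at ωB97M-V/def2-TZVP, 19.7 kcal/mol at ωB97X-D/def2-SVP and 22.9 kcal/mol at ωB97X-D/def2-TZVP. The blind forecast of 18.0 kcal/mol for the barrier in electronic energy above the separated molecules at ωB97X-D/def2-TZVP//B3LYP-D3(BJ)/def2-SVP in the gas phase was 4.9 kcal/mol too low.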